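`FC(F)(F)[C:5]#[N+:2][S-:1].FC(F)(F)/[N:7]=[CH:6]/c1ccccc1>>FC(F)(F)[C:5]1=[N:2][S:1][C@H:6](c2ccccc2)[N:7]1C(F)(F)F`

`N#CC[C:5]#[N+:2][S-:1].FC(F)(F)/[N:7]=[CH:6]/c1ccccc1>>N#CC[C:5]1=[N:2][S:1][C@H:6](c2ccccc2)[N:7]1C(F)(F)F`

Taken from left to right as drawn, each of the two reactions is a 1,3-dipolar cycloaddition of a nitrile sulfide to an imine.

The trifluoromethyl member and the cyanomethyl member share one and the same imine on the left-hand side: N7 carries a trifluoromethyl group and is doubly bonded to C6, which carries a phenyl ring and a hydrogen atom. The partner of the imine in each member is a nitrile sulfide, the chain of C5, N2 and S1, with a triple bond C5-N2, a positive formal charge on N2 and a negative formal charge on S1. The right-hand side of each member is a single molecule without formal charges, a five-membered ring of S1, N2, C5, N7 and C6. The new bonds are C5-N7 and S1-C6. C5-N2, a triple bond on the left-hand side, is a double bond on the right-hand side, and N7-C6 drops to a single bond. The one group that is changed stands on C5: a trifluoromethyl group in the trifluoromethyl member, and a cyanomethyl group in the cyanomethyl member, bonded to C5 through its methylene carbon. The trifluoromethyl group on N7 is a different group and belongs to the imine of both members. On the left-hand side the changed group sits on the carbon end of the nitrile sulfide, next to N2. On the right-hand side it sits on the ring carbon between N2 and N7. On both sides it therefore sits on an atom whose bonds change, and further off from S1-C6.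

Lower means more negative or less positive, and a lower member is named only where the two differ by more than 1.0 kcal/mol; the structures of reactants and products were optimised once, at B3LYP-D3(BJ)/def2-SVP, and their harmonic frequencies come from that level too; right-hand side less left-hand side, taken between the separate, relaxed molecules of the two sides: that is either member's reaction energy; neither the level nor the medium changes: each number is a reaction energy at B3LYP-D3(BJ)/def2-SVP in the gas phase; the zero-point-corrected energy of a molecule is its electronic energy together with what its harmonic vibrations hold at absolute zero.

The trifluoromethyl member's reaction energy in electronic energy amounts to -39.7 kcal/mol, the cyanomethyl member's to -41.1 kcal/mol; the two differ by 1.4 kcal/mol, with the cyanomethyl member the lower.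

Taken in the zero-point-corrected energy, the reaction energy is -36.8 kcal/mol in the trifluoromethyl member's case and -37.9 kcal/mol in the cyanomethyl member's: a difference of 1.1 kcal/mol, and the cyanomethyl member lies lower.

The difference, the cyanomethyl member's reaction energy less the trifluoromethyl member's, is what a formal exchange would cost or give: the cyanomethyl member's reaction forwards together with the trifluoromethyl member's backwards.

On going from electronic energy to the zero-point-corrected energy the reaction energy of the trifluoromethyl member shifts by +2.9 kcal/mol, the one of the cyanomethyl member by +3.2 kcal/mol: the difference goes from -1.4 kcal/mol to -1.1 kcal/mol, a change of 0.3 kcal/mol.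

From 58 reactions of this class 71 pairs were formed and counted: a pair's difference changes by a median of 0.6 kcal/mol, against 4.0 kcal/mol for a reaction energy alone, both as sizes; in eight pairs out of ten the change is 1.0 kcal/mol or less; for the 54 pairs that can be ranked in electronic energy, the ranking in the zero-point-corrected energy is the same in 51, reversed in none and too close to call in 3; the pairs counted for the class include this pair.

Given a further pair from this class, take the difference as it stands in electronic energy and use that value in the zero-point-corrected energy: eight pairs out of ten stay within 1.0 kcal/mol; the ranking is kept in 51 of 54 ranked pairs; a difference changes by 0.6 kcal/mol in the median, a reaction energy on its own shifts by 4.0 kcal/mol: at least twice as much; the accuracy of the harmonic treatment is not what these counts test.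

Carried over unchanged, this pair's difference would be off by 0.3 kcal/mol, within the 1.0 kcal/mol allowed; the ranking is the same both times: the cyanomethyl member lies lower in electronic energy and in the zero-point-corrected energy.

How often such an estimate holds was counted on some computed cases of the class; for further cases it may hold less often.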